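The question: how does the reaction `C[c:7]1oc(=O)[cH:8][cH:5][cH:2]1.CO[C:4]#[CH:3]>>CO[C:4]1=[CH:3][C@:7]2(C)OC(=O)[C@H:8]1[CH:5]=[CH:2]2` run, followed from its two reactants to its bicyclic product?

Two bonds have to be made, C8-C4 and C7-C3, and as drawn no bond has to be broken. The first reactant, `C[c:7]1[cH:2][cH:5][cH:8]c(=O)o1`, is a six-membered ring that holds one oxygen and, bonded to that oxygen, a carbonyl carbon. Its remaining ring atoms are C8, C5, C2 and C7. The methyl group stands on C7, which is also bonded to the ring oxygen, while C8 is bonded to the carbonyl carbon. The second reactant is `[CH:3]#[C:4]OC`, with the methoxy group on C4 and a hydrogen on C3. In the product, `CO[C:4]1=[CH:3][C@@:7]2(C)[CH:2]=[CH:5][C@@H:8]1C(=O)O2`, C4 and C3 form a bridge between C8 and C7. The triple bond C4-C3 drops to a double bond. In the old ring, C8-C5 and C2-C7 each drop to a single bond, and C5-C2 rises to a double bond.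

As drawn, from left to right, this step is a Diels-Alder reaction of a 2-pyrone with an alkyne.

In what follows, the level is B3LYP-D3(BJ)/def2-SVP in the gas phase and the energies are given in electronic energy, unless something else is named; a barrier is counted from the complex of the two partners. Throughout, by bond order is meant the Wiberg bond order in the IAO basis.

The pairs of atoms to look at are C8 with C4 and C7 with C3. 3% into the stretch of the path in which the bonds change, the electronic energy at B3LYP-D3(BJ)/def2-SVP in the gas phase stands at 17.9 kcal/mol above the complex of the two partners; C8-C4 is 2.62 Å long (bond order 0.05), C7-C3 is 2.58 Å long (0.06).

Where does the transition state lie? The transition state lies at 38% of the stretch of the path in which the bonds change. How high does it stand? The calculation finds a barrier of 27.5 kcal/mol in electronic energy above the complex of the two partners at B3LYP-D3(BJ)/def2-SVP in the gas phase, and next to it a barrier of 29.0 kcal/mol in electronic energy above the complex of the two partners at ωB97M-V/def2-TZVP//B3LYP-D3(BJ)/def2-SVP in the gas phase.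

How far have the two forming bonds come at that saddle point, counted in bond order? At the transition state the two forming bonds stand, on average, at 31% of their change in bond order; under 40% counts as early and over 60% as late, so it is early; the per cent of the stretch measures something else, the place on the way. Which of C7-C3 and C8-C4 stands further along there? C7-C3 and C8-C4 are about equally far along at the transition state.

Over the whole path, do C7-C3 and C8-C4 change together or one after the other? Along the path C7-C3 and C8-C4 change together. At what place on the path has each of them made half of its change? C7-C3 has made half of its change by 49% of the stretch of the path in which the bonds change, and C8-C4 has made half of its change by 52% of that stretch. Along the path the bonds change in one stage.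

Beyond the transition state, the atoms to look at are again C8, C4, C7 and C3. 98% into the stretch of the path in which the bonds change, the electronic energy at B3LYP-D3(BJ)/def2-SVP in the gas phase stands at 23.5 kcal/mol below the complex of the two partners; C8-C4 is 1.62 Å long (bond order 0.91), C7-C3 is 1.63 Å long (0.94). At 98% of that stretch the path is not yet at its end: the energy there lies 13.5 kcal/mol above the minimum at the product end of the path. In the calculation, the step has a -37.0 kcal/mol reaction energy in electronic energy between the minima at the two ends of the path at B3LYP-D3(BJ)/def2-SVP in the gas phase.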